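Here is the step on the board: `[Pd+:5](<-[OH:6][B-:1]1([c:2]2ccc(F)cc2)OCCO1)([c:3]1c(-c2cc(C)c3c(CC(=O)N3)c2)c(cnc1)OC(F)(F)F)<-[P:4](C(C)C)(C(C)C)C(C)C>>[Pd:5]([c:3]1cncc(OC(F)(F)F)c1-c1cc(c2NC(Cc2c1)=O)C)([c:2]1ccc(F)cc1)(<-[OH:6][B:1]1OCCO1)<-[P:4](C(C)C)(C(C)C)C(C)C`. We begin at the fluorine and walk along the drawing towards the metal. The fluorine sits para to C2 on a benzene ring, and C2 is attached to B1. B1 also holds an ethylene glycol ring through two oxygens, and it holds O6, a hydroxyl oxygen that leads on to Pd5. The drawing leaves it out, but C2 bridges B1 and Pd5 from the start. Pd5 also holds C3 of a pyridine ring, which bears a methylated oxindole next to C3 and, beyond it, a trifluoromethoxy group. Pd5 carries triisopropylphosphine through P4. In kind, the step is a transmetalation from a bound boronate. Pd5-C2 forms and C2-B1 breaks. The origin of both energies and geometries is the neural network potential OrbMol v2.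

Before any numbers, the forecaster read palladium as a cationic, T-shaped centre whose fourth site was only weakly held by C2, with O6 already tethering the borate and much of the organisational cost paid. The step looked like a slide of C2 from boron to metal through the ring of Pd5, O6, B1 and C2, an electron-rich aryl attacking a strongly electrophilic cation, with charge neutralisation helping in the gas phase. The main cost, the forecaster reasoned, lay in distorting the existing contact, as C2 had to turn its sigma bond towards the metal while the phosphine opposite resisted a strong carbon donor, which pointed to a modest barrier. On the far side the forecaster pictured a neutral, trigonal boron whose ring oxygens regained donation into B1, with O6 left as a weak donor opposite C3. Palladium gained a true carbon bond, yet that carbon lay opposite phosphorus and O6 held on less strongly than before, which argued for a clearly exothermic step, though not a dramatic one. The saddle point was pictured as moderately early to central, with the forming bond already almost complete and the breaking bond only partly stretched.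

Now we put the calculation on the board. Barriers start from the starting minimum, in gas-phase electronic energy. On that scale this step has a 9.7 kcal/mol barrier. The path began from one starting conformer. The forecast of 9.0 kcal/mol for the barrier proved 0.7 kcal/mol too low. The step ends 1.5 kcal/mol below its start, leaving 11.2 kcal/mol for the reverse step. The guess of -12.0 kcal/mol for end minus start was 10.5 kcal/mol too low. The potential approximates ωB97M-V with def2-TZVPD. Next we write the geometries side by side, starting at the metal. Pd5-C2 runs from 2.37 Å in the starting form to 2.15 Å at the top of the barrier and to 2.06 Å in the final form. For the forming bond at the saddle point the forecast came to 2.18 Å, 0.03 Å too long. Pd5-C3 is 1.98 Å at all three points. Pd5-P4 runs from 2.27 Å in the starting form to 2.33 Å at the top of the barrier and to 2.40 Å in the final form. Then we cross to boron. C2-B1 passes from 1.64 Å in the starting form to 2.02 Å at the top of the barrier. The forecast of 1.85 Å for the breaking bond at the saddle point turned out 0.17 Å too short. B1-O6 comes to 1.45 Å at the top of the barrier, against 1.55 Å in the starting form and 1.39 Å in the final form. The total of the angles between the oxygens at B1 is 325° in the starting form, 343° at the top of the barrier and 360° in the final form. Last we look round the metal. At the top of the barrier the four atoms on Pd5 pair off, C2 across from P4 and O6 across from C3. No further arrangement of the groups round palladium was computed.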